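What could the forecaster see, and what stayed hidden? It saw the two drawn structures, the bonds that change, the method and the medium. It saw no energy, no length, no bond order. I start from the same place.

The reactant is `[H]/N=[C:2](\N)[O:7]/[C:5](O)=[N:3]/C`. I read it atom by atom. C2 carries an imine nitrogen and an amino group, and its third neighbour is O7. O7 links C2 to C5. C5 carries a hydroxyl group and is doubly bonded to N3. N3 carries a methyl group. The product is `[H]/N=[C:2](\N)[N:3](C)[C:5](O)=[O:7]`. There C2 sits on N3, and O7 is the carbonyl oxygen on C5. I commit to the bookkeeping. C2-N3 forms. C2-O7 breaks. C5-O7 rises to a double bond. C5-N3 drops to a single bond. The carbon C2 moves from one end of a three-atom unit to the other end. With C2 bridging, the reacting atoms C2, O7, C5 and N3 close a ring of four atoms.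

Now the forecast, retold. The forecaster pictured N3 attacking C2 with its lone pair while O7 departs toward a carbonyl. The forecaster reasoned that a ring of four atoms makes such a shift costly, so the barrier should lie above that of a simple proton transfer. It reasoned that the two nitrogens on C2 would stabilise cationic character on the migrating carbon, which should keep the barrier away from the very top of the range. The forecaster thought the product side would lie below the reactant side in energy, and it thought this should pull the saddle point toward the reactant. The forecaster argued that the four-atom ring would force both partial bonds to intermediate values. The new bond to nitrogen was expected to be still long. The old bond to oxygen was expected to be stretched beyond a single bond yet still present. Weighing the two pulls, the forecaster judged that the saddle point would sit in the middle of the path.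

Geometry comes before anything else. Where is C2 relative to N3 at the top? The calculation gives C2-N3 measuring 1.94 Å at the transition state, to set beside C2-N3 measuring 1.43 Å at the product end of the path. On this distance: the blind forecast of 1.95 Å for C2-N3 at the transition state was 0.01 Å too long, which counts as a hit.

Now the other partial bond of C2. The calculation gives C2-O7 measuring 1.40 Å at the reactant end of the path and then C2-O7 measuring 1.84 Å at the transition state. On this distance: the forecast of 1.85 Å for C2-O7 was 0.01 Å too long, which counts as a hit.

Lengths alone do not tell me how much bonding is there. I need bond orders, and a convention for them: charges are IAO charges and bond orders are Wiberg bond orders in the IAO basis, at B3LYP-D3(BJ)/def2-SVP. At the saddle point the calculation finds a C2-N3 bond order of 0.38 at the transition state and a C2-O7 bond order of 0.40. The two bonds inside the three-atom unit take part as well, with a C5-O7 bond order of 1.30 and a C5-N3 bond order of 1.46. How does the path run? Along the path the bonds change in one stage. The calculation also gives a synchronicity of 0.79 at the transition state.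

I check the charges on the atoms of the old bond. For O7 the calculation gives -0.33 e on O7 at the reactant end of the path and -0.48 e on O7 at the transition state. For C2 it gives 0.43 e on C2 at the reactant end of the path and 0.43 e on C2 at the transition state.

How far along is the saddle point? As a measure of progress, the two forming and breaking bonds have made 47% of their change in bond order on average. On the position: the blind forecast that the transition state would be central holds: the transition state is central.

The energies remain. The convention comes before the numbers: the level is ωB97M-V/def2-TZVP//B3LYP-D3(BJ)/def2-SVP in the gas phase and the energies are given in electronic energy, unless something else is named; a barrier is counted from the minimum at the reactant end of the path. For the two ends of the path the calculation gives a -27.6 kcal/mol reaction energy in electronic energy between the minima at the two ends of the path at ωB97M-V/def2-TZVP//B3LYP-D3(BJ)/def2-SVP in the gas phase. Then the climb. With another functional on the same geometries the calculation gives a barrier of 39.9 kcal/mol in electronic energy above the minimum at the reactant end of the path at M06-2X/def2-TZVP//B3LYP-D3(BJ)/def2-SVP in the gas phase. With the reference functional it gives a barrier of 37.0 kcal/mol in electronic energy above the minimum at the reactant end of the path at ωB97M-V/def2-TZVP//B3LYP-D3(BJ)/def2-SVP in the gas phase. On the height: the blind forecast of 38.0 kcal/mol for the barrier in electronic energy above the minimum at the reactant end of the path at ωB97M-V/def2-TZVP//B3LYP-D3(BJ)/def2-SVP in the gas phase was 1.0 kcal/mol too high, which counts as a hit.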